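Start with what is drawn. The first partner, `NO[C:7](N)=[O:6]`, has a carbonyl carbon C7 that carries three heteroatoms: the doubly bonded oxygen O6, an amino group, and a second oxygen that itself bears an amino group. The other partner is `C[NH:8][NH2:1]`, in which N8 carries the methyl group and the hydrogen H8, and its neighbour N1 is the free amino end with H1 on it. The products are `[H]/[N:1]=[N:8]/C` and `NO[CH:7](N)[OH:6]`. Reading one side against the other gives the bookkeeping. N8-H8 breaks and H8-C7 forms. N1-H1 breaks and H1-O6 forms. N8-N1 rises to a double bond, and C7-O6 drops to a single bond. The six reacting atoms N8, H8, C7, O6, H1 and N1 can close a ring, so both hydrogens can cross in the same step.

What would one expect from these structures alone? The forecaster reasoned that the amino group and the oxygen on C7 both feed lone-pair density into the carbonyl group, so that placing H8 on C7 should be the costly part. Putting H1 on O6 was expected to be the easier of the two transfers. The forecaster thought that the new double bond between the nitrogens would help, but it judged the diazene product to be a high-energy species, so that the step should have hardly any driving force. On that reasoning it expected a barrier typical of double hydrogen transfer to a deactivated carbonyl group. The forecaster argued that H8 must leave N8 and cross the ring before it can bind to C7, so N8-H8 should change before H8-C7. With no real driving force either way, the transition state was expected to sit midway, and the path was expected to run through without a resting place.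

Now to the computed path, with two conventions set down beforehand. For the energies, unless something else is named, an energy here is an electronic energy at B3LYP-D3(BJ)/def2-SVP in the gas phase, and a barrier is counted from the complex of the two partners. For the bonds, the bond orders are of Wiberg's kind, in the IAO basis.

The place to look on the way up is the gap that each hydrogen still has to cross, set against the bond it still has to its nitrogen: 23% into the stretch of the path in which the bonds change, the electronic energy at B3LYP-D3(BJ)/def2-SVP in the gas phase stands at 30.0 kcal/mol above the complex of the two partners; H8-C7 is 1.78 Å long (bond order 0.08), H1-O6 is 1.59 Å long (0.11), N8-H8 is 1.05 Å long (0.83), N1-H1 is 1.03 Å long (0.81).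

The next thing to watch is where each hydrogen stands between its old and its new partner at the top of the profile: 57% into that stretch the energy stands at 56.2 kcal/mol; H8-C7 is 1.26 Å long (bond order 0.58), H1-O6 is 1.26 Å long (0.38), N8-H8 is 1.46 Å long (0.33), N1-H1 is 1.22 Å long (0.52).

Where does the saddle point lie on this stretch? The transition state lies at 57% of the stretch of the path in which the bonds change. On its position, the blind forecast that the transition state would be central holds: judged by how far the bond changes have come, the transition state is central.

Do the two bonds to H8 change one after the other? N8-H8 reaches half of its change at 50% of the stretch of the path in which the bonds change, and H8-C7 reaches half of its change at 50% of that stretch. Turning to the sequence: the blind forecast that N8-H8 would change before H8-C7 along the path stays open: the calculation does not settle it.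

The forecast that the path would run in one stage holds: the path runs in one stage.

That leaves the height of the climb. The path's own top corresponds to a barrier in electronic energy above the complex of the two partners at B3LYP-D3(BJ)/def2-SVP in the gas phase that comes to 56.2 kcal/mol. A single-point energy on the same geometries yields a barrier in electronic energy above the complex of the two partners at ωB97M-V/def2-TZVP//B3LYP-D3(BJ)/def2-SVP in the gas phase that comes to 63.2 kcal/mol. As for the height, the blind forecast of 38.0 kcal/mol for the barrier in electronic energy above the complex of the two partners at B3LYP-D3(BJ)/def2-SVP in the gas phase lies 18.2 kcal/mol under the calculated value.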